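`CC(C)(C)C[C:4]#[CH:1].C[S:7][OH:3]`

Look at the two partners before anything else. The alkyne is terminal: C1 carries a hydrogen, and C4 carries a methylene group that leads on to a tert-butyl group. The other molecule is small: S7 carries a methyl group and O3, and O3 carries H3. The reaction as drawn is `CC(C)(C)C[C:4]#[CH:1].C[S:7][OH:3]>>CC(C)(C)C[C:4](=[CH2:1])[S@:7](C)=[O:3]`. The step drawn here, read from left to right, is a syn addition of a sulfenic acid to an alkyne over five centres, giving the vinyl sulfoxide.

Reading the two sides against each other, H3 ends on the terminal carbon C1, and S7 ends on C4, the carbon with the methylene group. Two bonds form, C1-H3 and C4-S7, and one breaks, O3-H3. C1-C4 is a triple bond on the left and a double bond on the right, and the oxygen stays on sulfur, with O3-S7 going from a single bond to a double bond.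

The saddle point and the minima on both sides were optimised at B3LYP-D3(BJ)/def2-SVP. For planning purposes I have three plain questions. How high is the barrier for this step, how large is the energy change from left to right, and how much do those numbers differ from one level to the next?

Here the level is B3LYP-D3(BJ)/def2-SVP in the gas phase, energies are told in electronic energy and a barrier is measured from the separated molecules, save where something else is named. The calculation puts the step at a 7.7 kcal/mol barrier in electronic energy above the separated molecules at B3LYP-D3(BJ)/def2-SVP in the gas phase. Next in line comes a 14.2 kcal/mol barrier in electronic energy above the separated molecules at B3LYP/6-31G(d)//B3LYP-D3(BJ)/def2-SVP in the gas phase. The last of the three levels gives a 16.5 kcal/mol barrier in electronic energy above the separated molecules at M06-2X/6-311+G(d,p)//B3LYP-D3(BJ)/def2-SVP in the gas phase.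

Now the energy change from left to right, for the three levels in the same order. The level of the optimisation has a -25.5 kcal/mol reaction energy in electronic energy between the separate, relaxed molecules of the two sides at B3LYP-D3(BJ)/def2-SVP in the gas phase. Next in line stands a -22.0 kcal/mol reaction energy in electronic energy between the separate, relaxed molecules of the two sides at B3LYP/6-31G(d)//B3LYP-D3(BJ)/def2-SVP in the gas phase. The third level gives a -19.2 kcal/mol reaction energy in electronic energy between the separate, relaxed molecules of the two sides at M06-2X/6-311+G(d,p)//B3LYP-D3(BJ)/def2-SVP in the gas phase.

A barrier for this step comes with its level attached. I therefore set each of the other two levels against the one that found the geometry. Going from B3LYP-D3(BJ)/def2-SVP to B3LYP/6-31G(d)//B3LYP-D3(BJ)/def2-SVP, in electronic energy in the gas phase, raises the barrier, counted from the separated molecules, by 6.5 kcal/mol. For the third level, going from B3LYP-D3(BJ)/def2-SVP to M06-2X/6-311+G(d,p)//B3LYP-D3(BJ)/def2-SVP, in electronic energy in the gas phase, raises the barrier, counted from the separated molecules, by 8.8 kcal/mol. Outside that comparison, ωB97M-V/def2-TZVP, which benchmarks usually find more accurate, gives this step a barrier of 13.6 kcal/mol and a reaction energy of -29.5 kcal/mol on the same geometries.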